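In `O=[N+]([O-])[C:5]1=[CH:1][CH2:6][S:2](=O)(=O)[CH2:8][CH:9]=[CH:4]1>>O=[N+]([O-])/[C:5]([CH:1]=[CH2:6])=[CH:4]/[CH:9]=[CH2:8].O=[S:2]=O` the sulfur S2 bears two oxygens and stands between two methylene carbons, C6 and C8. As drawn, from left to right, this step is a cheletropic loss of sulfur dioxide from a 2,7-dihydrothiepine 1,1-dioxide to a hexa-1,3,5-triene whose middle double bond is cis along the chain.

What else sits next to those two carbons? C6 is bonded to C1, which is double-bonded to C5, and C5 bears the nitro group. C8 is bonded to C9, which is double-bonded to C4. C1, C4 and C9 each bear one hydrogen. The seven atoms S2, C6, C1, C5, C4, C9 and C8 make up the ring.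

Which bonds break? C6-S2 and C8-S2 break. S2 leaves as `O=S=O`, where it bears its two oxygens and no carbon.

What is new in the triene `[CH2:8]=[CH:9]/[CH:4]=[C:5](\[CH:1]=[CH2:6])[N+](=O)[O-]`? C6-C1 rises to a double bond, C5-C4 rises to a double bond, and C9-C8 rises to a double bond. C1-C5 drops to a single bond, and C4-C9 drops to a single bond. C6 and C8 are now methylene ends of the chain, each bearing two hydrogens and a double bond.

Barriers from the reactant at its lowest located minimum, in electronic energy, in the gas phase, on geometries optimised at B3LYP-D3(BJ)/def2-SVP. At B3LYP-D3(BJ)/def2-SVP this step's barrier is 19.8 kcal/mol, at ωB97M-V/def2-TZVP 36.6 kcal/mol: a move by +16.8 kcal/mol. For that change the class's median is +16.9 kcal/mol over 109 steps computed alike; eight of ten lie between +16.1 kcal/mol and +17.3 kcal/mol; this step lies inside that span. A next step of this class computed alike: its barrier at B3LYP-D3(BJ)/def2-SVP plus the class's median, give or take 0.8 kcal/mol, is what to expect at ωB97M-V/def2-TZVP: it held in eight of ten or more of these steps. With nothing added this step's barriers at B3LYP-D3(BJ)/def2-SVP and at ωB97M-V/def2-TZVP lie 16.8 kcal/mol apart; the sum with the median, 36.7 kcal/mol, is 0.1 kcal/mol off, within the allowance. This step is one of the 109 steps counted.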